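To be made and broken, by the labels of `C=C[C:3](N)=[O:9].[OH:7][CH2:1][CH3:8]>>[O:7]=[CH2:1].C=C[C:3](N)([OH:9])[CH3:8]`, are C8-C3 and H7-O9 on the one side and C1-C8 and O7-H7 on the other. A carbon-carbon bond forms, a hydrogen-oxygen bond forms, a carbon-carbon bond breaks, a hydrogen-oxygen bond breaks, a carbon-oxygen single bond becomes a double bond and a carbon-oxygen double bond becomes a single bond: this pattern the step shares with the other members of its class, steps that start from two molecules, all from a public data set, all recomputed alike. For the class it counts which bonds change and which of them share an atom, nothing else in the molecules; no member has more than 10 non-hydrogen atoms. One molecule is acrylamide, a primary amide: its carbonyl carbon C3 is double-bonded to O9 and bears an amino group and a vinyl group. The other is ethanol, where O7 holds H7 and is bonded to the methylene carbon C1, and C1 bears the methyl carbon C8 and two hydrogens. Both bonds that break lie in ethanol, one at each end of C1-O7: C8 parts from C1 as a methyl group and goes to C3, and H7 parts from O7 and goes to O9. C1-O7 rises to a double bond, and C3-O9 drops to a single bond. At the saddle point the reacting atoms C3, O9, H7, O7, C1 and C8 form a ring of six atoms. Formaldehyde leaves as one product, its C1 bearing only two hydrogens beside O7. In the other product, C3 bears a new methyl group, C8, and a new hydroxyl group, O9 with the former H7, beside its amino and vinyl groups. Electronic energies in the gas phase, barriers from the separated molecules; both levels on geometries from B3LYP-D3(BJ)/def2-SVP. The barrier of this step: 73.9 kcal/mol at B3LYP/def2-SVP; 66.1 kcal/mol at B3LYP-D3(BJ)/def2-SVP; the move, -7.8 kcal/mol. Over 119 steps of the class, computed alike, that change has a median of -6.4 kcal/mol; its middle eight tenths run from -8.1 kcal/mol to -5.0 kcal/mol: this step lies inside that span. The barrier at B3LYP-D3(BJ)/def2-SVP of a next step computed alike is estimated by its barrier at B3LYP/def2-SVP with the class's median added, give or take 1.7 kcal/mol: eight of ten or more of the counted steps lay inside. Two distances for this step: 7.8 kcal/mol between its barriers at B3LYP/def2-SVP and at B3LYP-D3(BJ)/def2-SVP as they stand, 1.4 kcal/mol once the median is added (67.5 kcal/mol): the latter is within the allowance. The 119 steps counted include this step.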